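On the reactant side stands `COC[C:4](=[O:6])[C@H:8](C)[Si:5](C)(C)C`, a ketone. Its carbonyl carbon C4 holds the double-bonded oxygen O6 and two carbon neighbours: the methylene end of a methoxymethyl group on one side, and C8 on the other. C8 is a stereocentre as drawn, and it bears a hydrogen, a methyl group and the silicon atom Si5. Si5 carries three methyl groups: a trimethylsilyl group sits on C8.

And what stands on the other side? The product is `COC/[C:4]([O:6][Si:5](C)(C)C)=[CH:8]\C`, a silyl enol ether. Here C4 holds the methoxymethyl group, O6 bears the trimethylsilyl group, and C8 holds its hydrogen and its methyl group.

As drawn, from left to right, this step is a 1,3-shift of a silyl group from carbon to oxygen.

Which bonds change between the two structures? Si5-O6 forms and Si5-C8 breaks: one bond to silicon is made, one is lost, and the three methyl groups on Si5 stay in place. C8-C4 rises to a double bond, and C4-O6 drops to a single bond.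

Which atoms lie between the two places of the silicon? C8 and O6 are both bonded to C4, in the reactant and in the product alike. The three atoms form a chain, C8, C4, O6, and Si5 leaves one end of that chain and arrives at the other.

What happens to the neighbours of each reacting atom? C8 goes from four neighbours to three, and with that its stereocentre is gone. O6 goes from one neighbour to two. C4 has three neighbours in both structures, and Si5 has four in both.

Which groups stay as they are? The methoxy oxygen is joined to C4 through the methylene carbon, and no bond at that oxygen changes. The methyl group and the hydrogen on C8 stay attached to it in both structures, and neither structure holds a ring.

Energies are electronic, at B3LYP-D3(BJ)/def2-SVP in the gas phase, counted from the minimum at the reactant end of the path; how far a bond has come means the share made of its change in Wiberg bond order between the path's two ends. The barrier comes to 29.2 kcal/mol, the reaction energy to -11.1 kcal/mol. At the saddle point Si5-O6 measures 1.99 Å (bond order 0.39) and Si5-C8 measures 2.29 Å (bond order 0.35). 53%: so far, on the mean, the two forming and breaking bonds have come at the saddle point; over 56 steps of the class, computed alike, the median is 54%, and the middle eight tenths run from 52% to 55%: this step lies at the lower edge of that span, within a point of its end. Of these steps the half with a reaction energy of -7.7 kcal/mol or under has its saddle points at a median of 54%, the other half at 54%: within a point of each other: in this class the two halves do not part; this step is of the more downhill half. Three classes, computed alike and ordered by their median reaction energies, each with that median and, behind it, the median of how far the bonds have come at its saddle points: a gas-phase shift of a hydrogen from oxygen to silicon within the Lewis adduct of a silylene with a single water or alcohol molecule, the second half of the insertion into the O-H bond, 39 steps: -55.9 kcal/mol, 60%; this step's class, 56 steps: -7.7 kcal/mol, 54%; a loss of carbon monoxide from a pyrrole-2,3-dione to an imidoylketene, 128 steps: +37.8 kcal/mol, 74%. In this step's class the bonds have come within 2 points of the class's median in eight of ten or more of the steps: so much to allow for on a next step of the class. At the more reliable ωB97M-V/def2-TZVP the median reaction energy for the loss of carbon monoxide from a pyrrole-2,3-dione to an imidoylketene would be about +29 kcal/mol in place of +37.8 kcal/mol.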